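`Br[C:3]#[N+:7][O-:4].CC(=O)/[CH:2]=[CH:9]/Cl>>CC(=O)[C@H:2]1[C:3](Br)=[N:7][O:4][C@@H:9]1Cl`

`Br[C:3]#[N+:7][O-:4].CC(=O)/[CH:2]=[CH:9]/C(C)C>>CC(=O)[C@@H:2]1[C:3](Br)=[N:7][O:4][C@H:9]1C(C)C`

The two reactions drawn here belong to one class: read from left to right, each is a 1,3-dipolar cycloaddition of a nitrile oxide to an alkene.

Common to the chloro member and the isopropyl member are the nitrile oxide and the frame of the alkene. The nitrile oxide carries bromine on C3, and C3 is triply bonded to N7, which in turn bears O4; as drawn, N7 holds a positive formal charge and O4 a negative one. The alkene has its double bond between C2 and C9, and C2 carries one hydrogen and an acetyl group. In both members two bonds form in the same step, C3-C2 and O4-C9, and no bond is drawn as broken. C2-C9 drops to a single bond, and C3-N7, triple in the nitrile oxide, is a double bond in the product. The one group that is changed stands on C9, directly on an atom that gains a bond: a chlorine atom in the chloro member, an isopropyl group in the isopropyl member. Each product is a five-membered ring of C2, C3, N7, O4 and C9, with bromine on C3, the acetyl group on C2 and the changed group on C9, beside the ring oxygen O4. C2 and C9 are stereocentres in both products.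

The energies in both media rest on the geometries optimised in the gas phase; the two barriers have the same kind of zero: the separated molecules; the barriers are given in electronic energy, all of them at B3LYP-D3(BJ)/def2-SVP; at 1.0 kcal/mol or less a gap counts as too close to call.

The chloro member's barrier stands at 5.6 kcal/mol and the isopropyl member's at 4.2 kcal/mol in the gas phase; between the two lies a gap of 1.4 kcal/mol, the isopropyl member being the lower.

In a conductor-like polarizable continuum model of toluene, the chloro member has a barrier of 6.3 kcal/mol and the isopropyl member one of 5.2 kcal/mol; the isopropyl member's is the lower by 1.1 kcal/mol.

Going from the gas phase to the conductor-like model of toluene, the barrier of the chloro member moves by +0.7 kcal/mol, that of the isopropyl member by +1.0 kcal/mol; taken as the isopropyl member's barrier less the chloro member's, the gap is -1.4 kcal/mol in the gas phase and -1.1 kcal/mol in the conductor-like model of toluene, a move of 0.3 kcal/mol.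

Taking the counted pairs of the class together, 781 pairs of 884 reactions, the sizes of the moves have these medians: 0.9 kcal/mol for a barrier, 0.2 kcal/mol for a gap; for eight of ten gaps the move is 0.4 kcal/mol or less; where the gap is called in the gas phase, in 445 pairs, the order holds in the conductor-like model of toluene in 420, turns in none and is too close to call in 25; this pair is among those counted.

Where a further pair of the class comes in, the gap in the conductor-like model of toluene is estimated as the gap in the gas phase, plus or minus 0.4 kcal/mol in eight cases of ten; a barrier by itself moves by 0.9 kcal/mol in the median, at least twice as far as a gap (0.2 kcal/mol); how true the continuum model is lies outside these numbers.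

Worked on this pair: a move of 0.3 kcal/mol, within the allowance of 0.4 kcal/mol; the pair's order holds: the isopropyl member has the lower barrier in the gas phase and in the conductor-like model of toluene.

How often such an estimate holds was counted on some computed cases of the class; for further cases it may hold less often.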